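`C=[C:6]1C(C)[CH:8]1[NH:4][C:7](C)=O`

Which bonds have to be made and broken among C6, C7, C8 and N4 in this step, `C=[C:6]1C(C)[CH:8]1[NH:4][C:7](C)=O>>[H]/[N:4]=[CH:8]\C(C)[C:6](=C)[C:7](C)=O`? The class of this step gathers steps that start from one molecule, drawn from two public data sets and recomputed alike, in each of which, as here, a carbon-carbon bond forms, a carbon-carbon bond breaks, a carbon-nitrogen bond breaks and a carbon-nitrogen single bond becomes a double bond. In the steps of one class the same bonds change and the same ones share an atom; the members have at most 10 non-hydrogen atoms. Look at the reactant: you have a methylenecyclopropane with an acetamide nitrogen on the ring. The three-membered ring holds C6, C8 and one further carbon, which bears a methyl group. C6 carries the exocyclic methylene group. C8 carries one hydrogen and N4. N4 carries one hydrogen and the acetyl group, whose carbonyl carbon is C7, with its oxygen and its methyl group. What has to happen at C7? C7-N4 breaks and C7-C6 forms, and you can read that as the acetyl group passing from N4 to C6. What happens to the ring? C6-C8 breaks, and the three-membered ring opens. And the bond between C8 and N4? C8-N4 rises to a double bond. At the saddle point the reacting atoms C6, C7, N4 and C8 form a ring of four atoms. The product is an open chain. New in it are an imine, with C8 double-bonded to N4 and a hydrogen on each, and a ketone whose carbonyl carbon C7 is bonded to C6. Geometries from B3LYP-D3(BJ)/def2-SVP; on them electronic energies in the gas phase, barriers from the minimum at the reactant end of the path. Between B3LYP/def2-SVP and B3LYP-D3(BJ)/def2-SVP this step's barrier moves by -1.3 kcal/mol: from 73.9 kcal/mol to 72.6 kcal/mol. That move has a median of -0.6 kcal/mol in its class (162 steps computed alike) and runs from -1.7 kcal/mol to +0.2 kcal/mol in eight of ten: this step lies inside that span. Here the allowance outweighs the class's median move, -0.6 kcal/mol; for a next step of this class computed alike, add the class's median to its barrier at B3LYP/def2-SVP and allow 1.1 kcal/mol either way for the barrier at B3LYP-D3(BJ)/def2-SVP: the sum lay that near in eight of ten or more of the steps counted. With nothing added this step's barriers at B3LYP/def2-SVP and at B3LYP-D3(BJ)/def2-SVP lie 1.3 kcal/mol apart; the sum with the median, 73.3 kcal/mol, is 0.7 kcal/mol off, within the allowance. The 162 steps counted include this step.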